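Let us start with what the drawing shows. The hydrogen member is `C[c:3]1[n:6][cH:5][c:1](N)[nH:9]1`, a five-membered ring with a methyl group on C3, an amino group on C1 and a hydrogen on N9. The amino member, `C[c:3]1[n:6][c:5](N)[c:1](N)[nH:9]1`, is the same ring with an amino group on C5 in place of the hydrogen atom. In the step we are looking at, N9-C3 breaks and C3-C5 forms, which leaves a three-membered ring of C3, C5 and N6 with an amidine group hanging on C5; for the hydrogen member the product is `[H]/N=C(\N)C1N=C1C`. The varied group therefore stands directly on an atom that takes up a new bond.

What would one say from the structures alone? The forecaster reasoned that C5 is the carbon that reaches across to C3, and, mistakenly, that an amino group there should make it a stronger nucleophile, whereas such a π donor does that for the far carbon of the double bond, C1. It also thought that two neighbouring amino groups would leave the starting ring less stabilised. Against this, the forecaster argued that the amino group would give up its conjugation once C5 turns tetrahedral. On balance the forecaster expected the amino member to have the lower barrier by a moderate margin.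

Before any energy, our convention: barriers are counted from the minimum at the reactant end of the path; unless something else is named they are given in electronic energy, in the gas phase, at ωB97M-V/def2-TZVP//B3LYP-D3(BJ)/def2-SVP. On the ordering, the blind forecast that the amino member would have the lower barrier holds: the barrier in electronic energy above the minimum at the reactant end of the path at ωB97M-V/def2-TZVP//B3LYP-D3(BJ)/def2-SVP in the gas phase for the amino member, 88.9 kcal/mol, is lower than that for the hydrogen member, 90.8 kcal/mol. Between the two members the calculation finds that the barrier in electronic energy above the minimum at the reactant end of the path at ωB97M-V/def2-TZVP//B3LYP-D3(BJ)/def2-SVP in the gas phase of the amino member lies 1.9 kcal/mol below that of the hydrogen member. For the size of that gap, the blind forecast of 4.0 kcal/mol for the gap by which the amino member would lie below the other, both barriers taken in electronic energy above the minimum at the reactant end of the path at ωB97M-V/def2-TZVP//B3LYP-D3(BJ)/def2-SVP in the gas phase, came out 2.1 kcal/mol too large.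

Now we go to the two transition states, where the reacting atoms form a ring of four atoms. A word on terms: by bond order is meant the Wiberg bond order in the IAO basis, by charge the IAO charge, at B3LYP-D3(BJ)/def2-SVP. The group stands on C5. The bond we ask about at once is the new one to C3, and here the share of its change in bond order that C3-C5 has made at the transition state of the hydrogen member, 40%, is larger than the share of its change in bond order that C5-C3 has made at the transition state of the amino member, 34%. Within the hydrogen member, N9-C3 is further along than C3-C5 at the transition state of the hydrogen member, and at the transition state of the amino member, N9-C3 is further along than C5-C3. For the breaking bond and its nitrogen, the two members are about the same in the share of its change in bond order that N9-C3 has made and the charge on N9, all at the transition state. On the position along the path, the transition state is central in both members. At the far end of the step, the reaction energy in electronic energy between the minima at the two ends of the path at ωB97M-V/def2-TZVP//B3LYP-D3(BJ)/def2-SVP in the gas phase for the hydrogen member, 41.4 kcal/mol, and that for the amino member, 40.5 kcal/mol, are about the same.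

That leaves the charges on the two carbons that join. On the substituted carbon, the charge on C5 at the transition state of the amino member, 0.03 e, is more positive than that at the transition state of the hydrogen member, -0.22 e. On its partner, the charge on C3 at the transition state of the amino member, 0.28 e, is more negative than that at the transition state of the hydrogen member, 0.33 e. Which charge on C3 goes with which barrier in this pair? In this pair the lower barrier in electronic energy above the minimum at the reactant end of the path at ωB97M-V/def2-TZVP//B3LYP-D3(BJ)/def2-SVP in the gas phase goes with the less positive charge on C3 at the transition state.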